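Take the bonds that have to be made and broken in `O=[C:4]([N:6]=[N+:2]=[N-:5])[c:9]1ccc(Cl)cc1>>[N:5]#[N:2].O=[C:4]=[N:6][c:9]1ccc(Cl)cc1`: C9-N6 has to form, while C9-C4 and N6-N2 have to break. The step drawn here, read from left to right, is a Curtius rearrangement.

The starting material is a benzoyl azide with a chlorine on its six-membered ring. C4 is the carbonyl carbon. It carries one oxygen by a double bond, the ring carbon C9 by a single bond, and the azide nitrogen N6 by a single bond. The azide is a chain of three nitrogens, N6, N2 and N5, drawn with two double bonds. N2 bears a formal plus charge and N5 a formal minus charge, and these cancel, leaving a neutral molecule. The chlorine stands on the ring carbon para to C9. No bond to that carbon changes, and C9 is the one ring atom with a bond that does.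

Two pieces have to part company here. The aryl group leaves C4 and ends up on N6, and the N2-N5 unit leaves N6 as a separate molecule. On the right of the arrow there are two neutral molecules, with no formal charges left. One is para-chlorophenyl isocyanate: N6 now bears the ring through the new C9-N6 bond, C4-N6 rises to a double bond, and C4 keeps its double bond to oxygen, with two neighbours in all. The other is dinitrogen, where N2-N5, drawn double in the azide, is a triple bond.

The geometries come from B3LYP-D3(BJ)/def2-SVP; the barriers, electronic energies in the gas phase, count from the reactant at its lowest located minimum. This step's barrier reads 41.1 kcal/mol at B3LYP-D3(BJ)/def2-SVP and 32.0 kcal/mol at ωB97M-V/def2-TZVP, a move by -9.1 kcal/mol. For that change the class's median is -8.0 kcal/mol over 203 steps computed alike; eight of ten lie between -9.1 kcal/mol and -7.2 kcal/mol; this step lies at the lower edge of that span. In eight of ten or more of these steps the class's median, added to the barrier at B3LYP-D3(BJ)/def2-SVP, gave the barrier at ωB97M-V/def2-TZVP to within 1.1 kcal/mol: on a next step of the class computed alike allow for that much. This step's own sum, 33.1 kcal/mol, misses its barrier at ωB97M-V/def2-TZVP by 1.1 kcal/mol: within the allowance.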